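Two bonds have to break in `C[n:1]1[n:7][c:5](-c2ccco2)[o:9][c:8]1=O>>C[N-:1][N+:7]#[C:5]c1ccco1.O=[C:8]=[O:9]`: C5-O9 and N1-C8. No bond between atoms that were apart has to form. As drawn, from left to right, this step is a loss of carbon dioxide from a 1,3,4-oxadiazol-2(3H)-one to a nitrile imine.

The reactant, `C[n:1]1[n:7][c:5](-c2ccco2)[o:9][c:8]1=O`, is built on a five-membered ring of two nitrogens, two carbons and one oxygen. A furan ring is attached to it as a substituent, and a methyl group stands on one of the nitrogens. Reading round the ring by labels: N1 carries the methyl group and is bonded to N7; N7 is bonded to C5; C5 carries the furan ring and is bonded to O9; O9 is bonded to C8; C8 bears the carbonyl oxygen and closes the ring back onto N1. Both bonds to be broken are ring bonds, and they lie on either side of the pair O9 and C8. Cutting them frees that pair, with the carbonyl oxygen on C8, as `O=C=O`. C5 and N1 are the two ring atoms that lose a partner, and each of them keeps N7 as its neighbour. N1, N7 and C5 stay joined in a chain with the methyl group at one end and the furan ring at the other: `C[N-][N+]#Cc1ccco1`.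

Two conventions come in now. Here, unless something else is named, an energy here is an electronic energy at B3LYP-D3(BJ)/def2-SVP in the gas phase, and a barrier is counted from the minimum at the reactant end of the path. Alongside, the bond orders are of Wiberg's kind, in the IAO basis and the charges are IAO charges.

Take O9 and its bond to C5, then N1 and its bond to C8. On the computed path, 25% into the stretch of the path in which the bonds change, the electronic energy at B3LYP-D3(BJ)/def2-SVP in the gas phase stands at 40.9 kcal/mol above the minimum at the reactant end of the path; C5-O9 is 1.94 Å long (bond order 0.54), N1-C8 is 1.46 Å long (0.93).

Do C5-O9 and N1-C8 break together, or one after the other? Along the path N1-C8 lags behind C5-O9. Along the path the bonds change in one stage.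

At which place on the path does each of the two bonds reach its midpoint? C5-O9 is half changed at 26% of the stretch of the path in which the bonds change, and N1-C8 is half changed at 57% of that stretch.

Where does the transition state lie? The transition state lies at 58% of that stretch. Which of the two bonds has come further by that point? C5-O9 is further along than N1-C8 at the transition state. How far have both come, as measured by bond order? The two breaking bonds have made 71% of their change in bond order at the transition state, on average: by that measure (under 40% early, over 60% late) it is late; where it lies on the way, in per cent of the stretch, is another measure.

How high does the path climb to reach that saddle point? The calculation finds a barrier of 51.6 kcal/mol in electronic energy above the minimum at the reactant end of the path at B3LYP-D3(BJ)/def2-SVP in the gas phase, beside a barrier of 58.3 kcal/mol in electronic energy above the minimum at the reactant end of the path at ωB97M-V/def2-TZVP//B3LYP-D3(BJ)/def2-SVP in the gas phase.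

The next look goes to N1-C8 and to O9. 74% into the stretch of the path in which the bonds change, the electronic energy at B3LYP-D3(BJ)/def2-SVP in the gas phase stands at 50.7 kcal/mol above the minimum at the reactant end of the path; C5-O9 is 2.70 Å long (bond order 0.04), N1-C8 is 1.89 Å long (0.38). The point at 74% of that stretch is not the path's end: its energy stands 10.8 kcal/mol above the minimum at the product end of the path. For the whole step, the calculation arrives at a reaction energy in electronic energy between the minima at the two ends of the path at B3LYP-D3(BJ)/def2-SVP in the gas phase that comes to 39.9 kcal/mol.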